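Read the groups off the drawing of `c1ccc([N-:1][N+:8]#[CH:5])cc1.FC(F)(F)C[C:3]#[CH:4]>>FC(F)(F)C[c:3]1[cH:5][n:8][n:1](-c2ccccc2)[cH:4]1`: a phenyl ring sits directly on N1, and a methylene carrying a trifluoromethyl group sits directly on C3. As drawn, from left to right, this step is a 1,3-dipolar cycloaddition of a nitrile imine to an alkyne. The nitrile imine is the three-atom chain N1, N8, C5: N1 bears the formal negative charge, N8 bears the formal positive charge, and C5 is a carbon with one hydrogen, joined to N8 by a triple bond. The alkyne is a terminal one: C4 carries one hydrogen, and a triple bond joins it to C3. Two bonds form. C5-C3 joins the carbon end of the chain to the substituted alkyne carbon, and N1-C4 joins the nitrogen end to the alkyne carbon with the hydrogen. These new bonds close a five-membered ring of N1, N8, C5, C3 and C4, a pyrazole. Its C3-C4 link and its C5-N8 link are drawn as ring bonds in place of the triple bonds of the reactants. In that ring, N1 has C4 and N8 as neighbours, while C3 has C4 and C5, with no nitrogen next to it. The product as drawn carries no formal charge on any atom. Barriers are told in electronic energy, at B3LYP-D3(BJ)/def2-SVP; no structure was relaxed in a solvent model: each such model acts on the gas-phase geometries as they are; as its zero a barrier has the separated molecules. This step has a barrier of 5.5 kcal/mol in the gas phase and one of 6.4 kcal/mol in a conductor-like polarizable continuum model of toluene, and the shift is +0.9 kcal/mol. Taking the 341 counted steps of the class together, the median shift of the barrier is +1.2 kcal/mol; eight of ten lie between +0.8 kcal/mol and +1.7 kcal/mol; this step is one of the counted; it lies within that span. If a further step of this class is in question, the barrier in the conductor-like model of toluene is estimated as the one in the gas phase plus 1.2 kcal/mol; the margin that goes with the estimate is 0.5 kcal/mol (so far does the span reach from its median); the margin tells how well the one medium's barrier can stand in for the other's, nothing on the continuum model's accuracy. Carried out on this step, the rule gives 5.5 kcal/mol plus 1.2 kcal/mol, that is 6.7 kcal/mol; the barrier computed in the conductor-like model of toluene is 6.4 kcal/mol, and that leaves 0.3 kcal/mol, inside the margin; without the 1.2 kcal/mol of the rule the gap is 0.9 kcal/mol.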